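`COc1ccc[nH:2][c:3]1=[O:7].[OH2:9]`

Good, let us start with the ring as it is drawn. It has six atoms, and N2 is one of them. N2 carries a hydrogen, H2. Its neighbour C3 carries O7 through a double bond, and the ring carbon on the other side of C3 bears a methoxy group. So the hydrogen on N2 and the oxygen O7 stand on neighbouring ring atoms. The second reactant is one water molecule, and from it you need O9 and H9. Here is the whole step: `COc1ccc[nH:2][c:3]1=[O:7].[OH2:9]>>COc1ccc[n:2][c:3]1[OH:7].[OH2:9]`.

As drawn, from left to right, this step is a tautomerisation by a 1,3-proton shift over one relay molecule.

What must change? Read it off the two sides. H2-N2 breaks and H2-O9 forms, O9-H9 breaks and O7-H9 forms, and C3-O7 drops to a single bond. The water hands one hydrogen on and takes up another, and it comes out as water again.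

That leaves two plain questions for you. How high is the barrier? And what do you mean by that word, when one saddle point can be quoted as several numbers?

We need a convention before any energy: barriers are counted from the separated molecules; unless something else is named they are given in electronic energy, in a conductor-like polarizable continuum model of water, at ωB97M-V/def2-TZVP//B3LYP-D3(BJ)/ma-def2-SVP (with p functions on hydrogen); the geometries were optimised in that medium too. Counted that way, the calculation gives a barrier of 11.9 kcal/mol at ωB97M-V/def2-TZVP//B3LYP-D3(BJ)/ma-def2-SVP (with p functions on hydrogen) in a conductor-like polarizable continuum model of water, in electronic energy, above the separated molecules.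

Where else can you start counting? The two partners can meet and form a complex, and that complex is the minimum at the reactant end of the path. From that minimum you read a barrier of 17.4 kcal/mol at ωB97M-V/def2-TZVP//B3LYP-D3(BJ)/ma-def2-SVP (with p functions on hydrogen) in a conductor-like polarizable continuum model of water, in electronic energy, above the complex of the two partners.

How far apart do the two zeros lie? Counted from the complex of the two partners the barrier in electronic energy at B3LYP-D3(BJ)/ma-def2-SVP (with p functions on hydrogen) in a conductor-like polarizable continuum model of water is 5.9 kcal/mol higher than counted from the separated molecules. One caution: in a basis of this size each partner borrows the other's basis functions once the two are close, which lowers the complex and the transition state by a few kcal/mol against the separated molecules (basis-set superposition).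

Now return to the separated molecules and vary something else, the method. What do the same structures give under other functionals? One set of structures, the saddle point and the minima on both sides as optimised at B3LYP-D3(BJ)/ma-def2-SVP (with p functions on hydrogen), gives a barrier in electronic energy above the separated molecules in a conductor-like polarizable continuum model of water of 10.2 kcal/mol at B3LYP-D3(BJ)/ma-def2-SVP (with p functions on hydrogen), 10.8 kcal/mol at B3LYP-D3(BJ)/def2-TZVP, 10.7 kcal/mol at M06-2X/def2-TZVP, 13.5 kcal/mol at ωB97X-D/def2-TZVP and 11.9 kcal/mol at ωB97M-V/def2-TZVP.

And where does the step lead? The step has a reaction energy of 6.3 kcal/mol at B3LYP-D3(BJ)/ma-def2-SVP (with p functions on hydrogen) in a conductor-like polarizable continuum model of water, in electronic energy, between the minima at the two ends of the path. It also has a reaction energy of 4.5 kcal/mol at ωB97M-V/def2-TZVP//B3LYP-D3(BJ)/ma-def2-SVP (with p functions on hydrogen) in a conductor-like polarizable continuum model of water, in electronic energy, between the minima at the two ends of the path.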